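I start with what is drawn: `C/[CH:8]=[CH:5]\[CH2:7][O:3]/[CH:6]=[CH:1]/N1CCCC1`. C1 carries the pyrrolidine nitrogen. C6 sits between C1 and O3. O3 is bonded to the methylene C7. C8 bears a methyl group, cis across the double bond to C5. The product is `C[C@H:8]([CH:5]=[CH2:7])[C@H:1](N1CCCC1)[CH:6]=[O:3]`.

Now the bonds. C1-C8 forms. O3-C7 breaks. C6-O3 rises to a double bond, and that gives the aldehyde. C7-C5 rises to a double bond, and the alkene ends up terminal. C1-C6 drops to a single bond. C5-C8 drops to a single bond. The reacting atoms make a ring of six atoms at the transition state, and its shape is a boat.

What would one expect for the barrier? The forecaster reasoned that the nitrogen lone pair stabilises the reactant through conjugation with the vinyl ether. It reasoned that this stabilisation would be partly given up on the way. The forecaster thought that the same nitrogen should help the new bond at C1, so that the two effects would roughly cancel. The forecaster expected a moderate penalty for the boat with the cis methyl group.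

For the reaction energy, the forecaster expected the strong carbonyl to be the driving force. It reasoned that the less substituted alkene and the lost conjugation would offset part of it.

I need a convention before any energy: the level is ωB97M-V/def2-TZVP//B3LYP-D3(BJ)/def2-SVP in the gas phase and the energies are given in electronic energy, unless something else is named; a barrier is counted from the reactant at its lowest located minimum. For the climb to the boat saddle point, the calculation finds a barrier of 32.8 kcal/mol in electronic energy above the reactant at its lowest located minimum at ωB97M-V/def2-TZVP//B3LYP-D3(BJ)/def2-SVP in the gas phase. On that height, the blind forecast of 29.0 kcal/mol for the barrier in electronic energy above the reactant at its lowest located minimum at ωB97M-V/def2-TZVP//B3LYP-D3(BJ)/def2-SVP in the gas phase was 3.8 kcal/mol too low. From reactant to aldehyde I get a -17.0 kcal/mol reaction energy in electronic energy between the separate, relaxed molecules of the two sides at ωB97M-V/def2-TZVP//B3LYP-D3(BJ)/def2-SVP in the gas phase. The blind forecast of -13.0 kcal/mol for the reaction energy in electronic energy between the separate, relaxed molecules of the two sides at ωB97M-V/def2-TZVP//B3LYP-D3(BJ)/def2-SVP in the gas phase was 4.0 kcal/mol too high.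

Same saddle point, other levels. With the saddle point and the minima on both sides kept as optimised at B3LYP-D3(BJ)/def2-SVP, the barrier in electronic energy above the reactant at its lowest located minimum in the gas phase comes to 23.9 kcal/mol at B3LYP-D3(BJ)/def2-SVP, 22.7 kcal/mol at B3LYP-D3(BJ)/6-31G(d), 21.4 kcal/mol at B3LYP-D3(BJ)/def2-TZVP, 32.0 kcal/mol at M06-2X/6-311+G(d,p) and 32.8 kcal/mol at ωB97M-V/def2-TZVP. I take the shifts one at a time. Set against B3LYP-D3(BJ)/def2-SVP, B3LYP-D3(BJ)/6-31G(d)//B3LYP-D3(BJ)/def2-SVP lowers the barrier, counted from the reactant at its lowest located minimum, by 1.2 kcal/mol, both in electronic energy in the gas phase. Next basis: set against B3LYP-D3(BJ)/def2-SVP, B3LYP-D3(BJ)/def2-TZVP//B3LYP-D3(BJ)/def2-SVP lowers the barrier, counted from the reactant at its lowest located minimum, by 2.4 kcal/mol, both in electronic energy in the gas phase. Then the other functional: set against B3LYP-D3(BJ)/def2-SVP, M06-2X/6-311+G(d,p)//B3LYP-D3(BJ)/def2-SVP raises the barrier, counted from the reactant at its lowest located minimum, by 8.2 kcal/mol, both in electronic energy in the gas phase.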